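Start with what sits on the reacting atoms in `C/[N:2]=[C:5](\CC#N)[O:6][C:4](C)=O>>C[N:2]([C:5](CC#N)=[O:6])[C:4](C)=O`. The step drawn here, read from left to right, is a Mumm rearrangement. In the reactant, N2 carries a methyl group and a double bond to C5. C5 carries a cyanomethyl group, which is a methylene joined to a cyano group, and its remaining single bond goes to O6. O6 is a bridging oxygen with two single bonds, one to C5 and one to C4. C4 is the carbonyl carbon of an acetyl group, so it bears a methyl group and its own doubly bonded oxygen. That oxygen has no label and none of its bonds is among those that change. The drawing fixes the C5-N2 double bond with the methyl group of N2 and the cyanomethyl group of C5 on the same side, and O6 stands across from that methyl group. Neither molecule has a ring or a formal charge, and the two are isomers. Four bonds change in this step. N2-C4 forms and O6-C4 breaks, so the acetyl group leaves O6 and lands on N2. In the same step C5-O6 rises to a double bond and C5-N2 drops to a single bond. What is new in the product is the N2-C4 bond: N2 now bears its methyl group, C5 and the acetyl group, and C5 is a carbonyl carbon with O6 as its oxygen, still holding the cyanomethyl group. Counted from the reactant at its lowest located minimum: electronic energies, gas phase, geometries from B3LYP-D3(BJ)/def2-SVP throughout. At B3LYP-D3(BJ)/def2-SVP this step's barrier is 19.3 kcal/mol, at ωB97M-V/def2-TZVP 21.2 kcal/mol: a move by +1.9 kcal/mol. The class's own record, 96 steps computed alike: a median move of +1.9 kcal/mol, eight of ten from +0.8 kcal/mol to +2.7 kcal/mol: this step lies inside that span. In eight of ten or more of these steps the class's median, added to the barrier at B3LYP-D3(BJ)/def2-SVP, gave the barrier at ωB97M-V/def2-TZVP to within 1.1 kcal/mol: on a next step of the class computed alike allow for that much. For this step too the sum came within the allowance: 21.2 kcal/mol, 0.0 kcal/mol from its barrier at ωB97M-V/def2-TZVP; with nothing added the two barriers lie 1.9 kcal/mol apart; this step is one of the 96 steps counted.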